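`COC(=O)c1ccc([C:9]#[N+:8][N-:7][C:6](C2CC2)=[O:4])cc1`

C9-O4 is the one bond that has to form, and nothing need be taken on trust, for the reaction as drawn shows it: `COC(=O)c1ccc([C:9]#[N+:8][N-:7][C:6](C2CC2)=[O:4])cc1>>COC(=O)c1ccc(-[c:9]2[n:8][n:7][c:6](C3CC3)[o:4]2)cc1`.

As drawn, from left to right, this step is a ring closure of an N-acyl nitrile imine to a 1,3,4-oxadiazole.

The drawing shows more. C6-O4 drops to a single bond, and N7-C6 gains double-bond character. C9-N8, drawn triple on the left, stands inside the ring on the right. Read the chain atom by atom. C9 carries the benzene ring and is joined to N8, N8 is joined to N7, and N7 is joined to C6, which carries the cyclopropyl ring and O4. N8 bears a formal plus charge and N7 a formal minus charge; on the right these formal charges are gone. The right-hand side holds a five-membered ring with two nitrogens and one oxygen. C9 has two neighbours on the left and three on the right: the benzene ring, N8 and O4. O4 has one neighbour on the left, C6, and two on the right. The ester group and the cyclopropyl ring carry no label, and neither has a drawn bond that changes. The drawing gives no distance and no energy, and those are what a sceptic wants to see.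

Any number needs its terms stated. Here energies are given in electronic energy at B3LYP-D3(BJ)/def2-SVP in the gas phase and a barrier is counted from the minimum at the reactant end of the path, unless something else is named, and by bond order is meant the Wiberg bond order in the IAO basis.

Start with C9-O4. How wide is the gap between C9 and O4 near the start of the stretch? The point at 2% of the stretch of the path in which the bonds change has an electronic energy at B3LYP-D3(BJ)/def2-SVP in the gas phase of 4.8 kcal/mol above the minimum at the reactant end of the path, with 2.57 Å for C9-O4 (bond order 0.10).

Where does the transition state lie? The transition state is reached at 30% of the stretch of the path in which the bonds change.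

How high is the barrier? The calculation finds a barrier of 6.1 kcal/mol above the minimum at the reactant end of the path, in electronic energy at B3LYP-D3(BJ)/def2-SVP in the gas phase. Beside it stands a barrier of 4.7 kcal/mol above the minimum at the reactant end of the path, in electronic energy at ωB97M-V/def2-TZVP//B3LYP-D3(BJ)/def2-SVP in the gas phase.

How far has the bond change come at that transition state? Judged by how far the bond change has come at the transition state, 16% (under 40% early, over 60% late), the transition state is early; the per cent of the stretch says where it lies on the way, which is another measure. The path has a single stage.

At what point of the stretch has C9-O4 made half of its change? C9-O4 has made half of its change by 63% of the stretch of the path in which the bonds change.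

O4 is the atom to check once more. What gap to C9 remains at a point further along? The point at 75% of the stretch of the path in which the bonds change has an electronic energy at B3LYP-D3(BJ)/def2-SVP in the gas phase of 5.6 kcal/mol below the minimum at the reactant end of the path, with 1.75 Å for C9-O4 (bond order 0.72). From the point at 75% of that stretch the energy has 25.9 kcal/mol yet to fall to the minimum at the product end of the path. The computed step comes out with a reaction energy of -31.5 kcal/mol between the minima at the two ends of the path, in electronic energy at B3LYP-D3(BJ)/def2-SVP in the gas phase. On the same geometries the more reliable ωB97M-V/def2-TZVP gives this step a reaction energy of -40.9 kcal/mol.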